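`[CH2:6]=[N+:4]=[N-:2].c1coc([C:7]#[CH:9])n1>>c1coc([C:7]2=[CH:9][CH2:6][N:4]=[N:2]2)n1`

`[CH2:6]=[N+:4]=[N-:2].Fc1cc(F)cc([C:7]#[CH:9])c1>>Fc1cc(F)cc([C:7]2=[CH:9][CH2:6][N:4]=[N:2]2)c1`

The two reactions shown share their class: either one, taken from left to right as drawn, is a 1,3-dipolar cycloaddition of a diazo compound to an alkyne.

Both reactions start from the same diazo compound, `[CH2:6]=[N+:4]=[N-:2]`, in which the methylene carbon C6 is joined to N4 and N4 to the end nitrogen N2. Each also uses an alkyne with C7 triple-bonded to C9 and a hydrogen on C9. The left-hand side of the oxazol-2-yl member pairs the diazo compound with `[CH:9]#[C:7]c1ncco1`; that of the 3,5-difluorophenyl member pairs it with `[CH:9]#[C:7]c1cc(F)cc(F)c1`. The right-hand side is one molecule in each case: `[CH:9]1=[C:7](c2ncco2)[N:2]=[N:4][CH2:6]1` for the oxazol-2-yl member and `Fc1cc(F)cc([C:7]2=[CH:9][CH2:6][N:4]=[N:2]2)c1` for the 3,5-difluorophenyl member. Each product holds a ring of five atoms: C7, C9, C6, N4 and N2. Two new bonds close this ring: C6-C9 forms and N2-C7 forms. C6-N4 drops to a single bond, and C9-C7 is a double bond on the right-hand side. The formal charges on N4 and N2 are gone. The one changed group is the ring on C7, oxazol-2-yl in one member and 3,5-difluorophenyl in the other. It sits directly on an atom whose bonds change: on the left-hand side on the alkyne carbon C7, on the right-hand side on that same atom, now a ring carbon bonded to N2.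

At neither level is a structure relaxed again: reactants and products stand as optimised at B3LYP-D3(BJ)/def2-SVP; reaction energies are ranked with their signs, the more negative being the lower, and not ranked at 1.0 kcal/mol or less apart; the reaction energies compared are electronic ones, for the gas phase; either member's reaction energy is a difference between the separate, relaxed molecules of the two sides: right-hand side less left-hand side.

Taken at M06-2X/def2-TZVP, the reaction energy is -55.7 kcal/mol in the oxazol-2-yl member's case and -54.0 kcal/mol in the 3,5-difluorophenyl member's; the oxazol-2-yl member's reaction energy is the lower of the two, by 1.7 kcal/mol.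

At ωB97M-V/def2-TZVP the oxazol-2-yl member shows a reaction energy of -59.9 kcal/mol, the 3,5-difluorophenyl member one of -58.3 kcal/mol; the oxazol-2-yl member's reaction energy is the lower of the two, by 1.6 kcal/mol.

The difference, the 3,5-difluorophenyl member's reaction energy less the oxazol-2-yl member's, is what a formal exchange would cost or give: the 3,5-difluorophenyl member's reaction forwards together with the oxazol-2-yl member's backwards.

The shifts from M06-2X/def2-TZVP to ωB97M-V/def2-TZVP are -4.2 kcal/mol (the oxazol-2-yl member) and -4.3 kcal/mol (the 3,5-difluorophenyl member): the difference goes from +1.7 kcal/mol to +1.6 kcal/mol, a change of 0.1 kcal/mol.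

For this class the count runs over 566 pairs, which draw on 491 reactions: signs aside, the median is 5.2 kcal/mol for a reaction energy's shift and 0.4 kcal/mol for a difference's change, and 0.7 kcal/mol bounds the change in eight pairs out of ten; 446 pairs can be ranked at M06-2X/def2-TZVP, and at ωB97M-V/def2-TZVP the ranking is unchanged in 436, reversed in none and lost, as too close, in 10; this pair was itself counted for the class.

In the case of one more pair from this class, the difference at M06-2X/def2-TZVP is kept as the estimate at ωB97M-V/def2-TZVP, with 0.7 kcal/mol either way covering eight cases out of ten; in 436 of the 446 ranked pairs the lower member stays the same; one reaction energy alone shifts by 5.2 kcal/mol in the median, at least double the 0.4 kcal/mol of a difference; the 0.7 kcal/mol reflects how the differences scatter, not how accurate either level is.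

This pair's own difference changes by 0.1 kcal/mol between the two settings, within the rule's 0.7 kcal/mol; the oxazol-2-yl member stays the lower member, at M06-2X/def2-TZVP and at ωB97M-V/def2-TZVP.

How often such an estimate holds was counted on some computed cases of the class; for further cases it may hold less often.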